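Problem. The five-membered ring of `CC1=NCCO1` gives a three-membered ring and a one-carbon carbonyl partner: `C[C:5]1=N[CH2:3][CH2:1][O:6]1>>C[C:5]1=N[CH2:3]1.[O:6]=[CH2:1]`. What barrier does the calculation find for this step, and which of the two breaking bonds, C5-O6 or C3-C1, is further along at the transition state? Bond orders (Wiberg, IAO basis) and IAO charges are ours, at B3LYP-D3(BJ)/def2-SVP on the geometries of the data set of Grambow, Pattanaik and Green, as is any energy named at that level. The saddle point and the energies at B97-D3/def2-mSVP are that set's own: electronic energies in the gas phase, each side as the set optimised it, the molecules of a side together as one complex. The set checked that the motion of the imaginary mode fits the bonds that change, and it reports no path followed down from the saddle point.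

Solution. Read the drawn structures to begin with. In the reactant, C5 carries the methyl group, a double bond to nitrogen and the ring oxygen O6. O6 is bonded to C1, C1 to C3, and C3 to the nitrogen. In the products, C3 is bonded to C5, so the nitrogen, C3 and C5 make up a three-membered ring, and C1 and O6 are left with each other as a carbonyl group. That means C5-C3 forms, while C3-C1 breaks and C5-O6 breaks. The reacting atoms C5, C3, C1 and O6 form a ring of four at the transition state.

How high, and how stretched? The forecaster reasoned that no good leaving group and no stabilised charge would help this step. It thought that the methyl group could not offset the cost of making the small unsaturated ring, and it expected a barrier above the energy cost of the reaction. The forecaster argued that C5 could shed the oxygen while picking up bonding to C3. It therefore expected C3-C1 to be the more stretched of the two breaking bonds.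

Now the energies. For the climb the calculation gives a barrier of 99.9 kcal/mol above the reactant. On that height, the blind forecast of 72.0 kcal/mol for the barrier was 27.9 kcal/mol too low. The two sides differ by a reaction energy of 55.0 kcal/mol. For the way back there remains a reverse barrier of 44.9 kcal/mol above the products' complex.

Next the geometry. The optimised saddle point has C5-C3 at 1.68 Å and C3-C1 at 1.88 Å and C5-O6 at 1.99 Å at the transition state. The forecast of 2.15 Å for C3-C1 was 0.27 Å too long. As for the carbon-oxygen bond, the forecast of 1.95 Å for C5-O6 was 0.04 Å too short, which counts as a hit. On how far each breaking bond has come: C5-O6 stands at 71% of its change in bond order, and C3-C1 stands at 46% of its change in bond order. The forecaster's guess that C3-C1 would be the more stretched of the two did not hold.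

The answer: a barrier of 99.9 kcal/mol above the reactant at B97-D3/def2-mSVP; C5-O6 further along than C3-C1 at the transition state.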